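How high is the barrier of the step `C[S:9]Cc1c(F)c(F)c(F)c(F)c1F.C[CH:2](C)[Br:6]>>C[S@+:9](Cc1c(F)c(F)c(F)c(F)c1F)[CH:2](C)C.[Br-:6]`, and what does its transition state look like?

A forecaster had only the structures, the bonds that change, the level, the medium and the question before it; it saw no number of the calculation. The step drawn here, read from left to right, is a bimolecular alkylation of a sulfide by an alkyl halide to a sulfonium salt. Partner A is `C[S:9]Cc1c(F)c(F)c(F)c(F)c1F`, which bears S9, and partner B is `C[CH:2](C)[Br:6]`, which bears C2 and Br6. In partner A, S9 carries a methyl group and a methylene group, and that methylene group is joined to a benzene ring with five fluorine atoms. In partner B, C2 carries two methyl groups, one hydrogen and Br6. S9-C2 forms and C2-Br6 breaks, which leaves a sulfonium cation and a bromide anion.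

The forecaster reasoned that the fluorinated ring would draw electron density away from S9 and make it a poorer donor than the sulfur of a simple dialkyl sulfide. It expected the two methyl groups on C2 to hinder the attack from the back side and to raise the barrier. The forecaster thought that bromide would leave readily and that the polar medium would assist its departure. The forecaster concluded that the weakened sulfur would push the barrier toward the upper end of what a sulfur attack at such a carbon should need. A large, soft sulfur at a secondary carbon should give long partial bonds at the saddle point. The forecaster assumed that S9-C2 and C2-Br6 would be equally long there. The forecaster judged that this near-equal stretch would mark a central transition state.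

Now for the calculation. Energies are given in electronic energy at ωB97M-V/def2-TZVP//B3LYP-D3(BJ)/ma-def2-SVP (with p functions on hydrogen) in a conductor-like polarizable continuum model of acetonitrile, unless something else is named, and a barrier is counted from the separated molecules; the geometries were optimised in that medium too. The optimised saddle point has a single imaginary frequency of 274i cm-1, and the path runs in one stage. How high does that saddle point stand? On the geometries optimised at B3LYP-D3(BJ)/ma-def2-SVP (with p functions on hydrogen), the saddle point's and those of the minima on both sides, the barrier in electronic energy above the separated molecules in a conductor-like polarizable continuum model of acetonitrile comes to 11.8 kcal/mol at B3LYP-D3(BJ)/ma-def2-SVP (with p functions on hydrogen), 20.7 kcal/mol at M06-2X/def2-TZVP, 18.1 kcal/mol at PBE0-D3(BJ)/def2-TZVP, 19.7 kcal/mol at ωB97X-D/def2-TZVP and 19.4 kcal/mol at ωB97M-V/def2-TZVP. The blind forecast of 26.0 kcal/mol for the barrier in electronic energy above the separated molecules at ωB97M-V/def2-TZVP//B3LYP-D3(BJ)/ma-def2-SVP (with p functions on hydrogen) in a conductor-like polarizable continuum model of acetonitrile came out 6.6 kcal/mol too high. For the step as a whole, the calculation has a reaction energy in electronic energy between the separate, relaxed molecules of the two sides at ωB97M-V/def2-TZVP//B3LYP-D3(BJ)/ma-def2-SVP (with p functions on hydrogen) in a conductor-like polarizable continuum model of acetonitrile that comes to -1.7 kcal/mol. Among the frontier orbitals of the separated partners, the gap from the HOMO of partner A to the LUMO of partner B at B3LYP-D3(BJ)/ma-def2-SVP (with p functions on hydrogen), 5.9 eV, is smaller than the gap from the HOMO of partner B to the LUMO of partner A at B3LYP-D3(BJ)/ma-def2-SVP (with p functions on hydrogen), 6.4 eV.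

How far apart do the reacting atoms stand at the saddle point? The breaking bond starts the path with a C2-Br6 distance of 2.02 Å at the reactant end of the path, and the saddle point has a C2-Br6 distance of 2.79 Å at the transition state. The forecast of 2.45 Å for C2-Br6 came out 0.34 Å too short. The forming bond closes the path with an S9-C2 distance of 1.86 Å at the product end of the path, and the saddle point has an S9-C2 distance of 2.68 Å at the transition state. The forecast of 2.45 Å for S9-C2 came out 0.23 Å too short. The three reacting atoms enclose an angle S9-C2-Br6 of 147° at the transition state. The motion across the saddle point has its own measure: of the stretching of the two forming and breaking bonds in the imaginary mode, S9-C2 makes up 56%.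

What remains is the electronic picture of the two bonds. Bond orders are Wiberg bond orders in the IAO basis and charges are IAO charges, at B3LYP-D3(BJ)/ma-def2-SVP (with p functions on hydrogen). The optimised structure has a bond order of 0.29 for S9-C2 at the transition state and a bond order of 0.30 for C2-Br6. The leaving atom Br6 enters the path with a charge of -0.19 e on Br6 at the reactant end of the path, and the saddle point has a charge of -0.76 e on Br6 at the transition state. The attacking atom S9 enters with a charge of 0.06 e on S9 at the reactant end of the path, and the saddle point has a charge of 0.22 e on S9 at the transition state.

How far has each bond come at that point? S9-C2 has covered 31% of the way to its product bond order, and C2-Br6 has covered 68% of the way to its product bond order. On average the two forming and breaking bonds stand at 50% of their change in bond order, with a synchronicity of 0.63 at the transition state. The blind forecast that the transition state would be central holds: the saddle point is central.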